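`CO[B:5](OC)[C@@H:1]1[CH:9]=[CH:7][CH:6]=[C:8]1C#N`

Note to self: read the drawing slowly. B5 carries two methoxy groups and sits on C1, which also bears a hydrogen. Next door, C8 carries the cyano group and is double-bonded to C6. The ring has five carbons. The whole change as drawn: `CO[B:5](OC)[C@@H:1]1[CH:9]=[CH:7][CH:6]=[C:8]1C#N>>CO[B:5](OC)[C@:8]1(C#N)[CH:1]=[CH:9][CH:7]=[CH:6]1`.

As drawn, from left to right, this step is a [1,5]-sigmatropic shift of a boryl group around a cyclopentadiene ring.

Reading the two sides against each other: B5-C8 forms and B5-C1 breaks. In the ring, C1-C9 rises to a double bond and C6-C7 rises to a double bond. C8-C6 drops to a single bond, and C7-C9 drops to a single bond.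

What should this cost, judging from the structures alone? The forecaster reasoned that the empty orbital on boron would let B5 bridge C1 and C8, with the ring donating into boron. It reasoned that this donation should make the shift easy. The forecaster thought the methoxy lone pairs would feed that orbital and weaken boron as an acceptor. The forecaster argued that the cyano group on C8 would pull density out of the diene and weaken the donation further. For the overall energy, the forecaster reasoned that the cyano group would lose its conjugation with the diene on reaching a saturated carbon. It reasoned that little would compensate for this. The forecaster expected the product to lie above the reactant.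

Convention for everything below: unless something else is named, an energy here is an electronic energy at ωB97M-V/def2-TZVP on geometries from B3LYP-D3(BJ)/def2-SVP in the gas phase, and a barrier is counted from the reactant at its lowest located minimum.

How high is the saddle point? The calculation gives a barrier of 18.3 kcal/mol in electronic energy above the reactant at its lowest located minimum at ωB97M-V/def2-TZVP//B3LYP-D3(BJ)/def2-SVP in the gas phase. The blind forecast of 16.0 kcal/mol for the barrier in electronic energy above the reactant at its lowest located minimum at ωB97M-V/def2-TZVP//B3LYP-D3(BJ)/def2-SVP in the gas phase lies 2.3 kcal/mol under the calculated value.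

Where does the count start? A second zero is available, and from it the step shows a barrier of 18.3 kcal/mol in electronic energy above the minimum at the reactant end of the path at ωB97M-V/def2-TZVP//B3LYP-D3(BJ)/def2-SVP in the gas phase.

Next question: what happens when the structures stay put and the method changes? With the saddle point and the minima on both sides kept as optimised at B3LYP-D3(BJ)/def2-SVP, the barrier in electronic energy above the reactant at its lowest located minimum in the gas phase comes to 18.9 kcal/mol at B3LYP-D3(BJ)/def2-SVP, 16.2 kcal/mol at PBE0-D3(BJ)/def2-SVP, 17.4 kcal/mol at PBE0-D3(BJ)/def2-TZVP and 18.3 kcal/mol at ωB97M-V/def2-TZVP. Read as a shift, going from B3LYP-D3(BJ)/def2-SVP to PBE0-D3(BJ)/def2-SVP//B3LYP-D3(BJ)/def2-SVP, in electronic energy in the gas phase, lowers the barrier, counted from the reactant at its lowest located minimum, by 2.7 kcal/mol. And with the other basis set, going from B3LYP-D3(BJ)/def2-SVP to PBE0-D3(BJ)/def2-TZVP//B3LYP-D3(BJ)/def2-SVP, in electronic energy in the gas phase, lowers the barrier, counted from the reactant at its lowest located minimum, by 1.5 kcal/mol.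

Now, where the step leads. The step costs a 7.7 kcal/mol reaction energy in electronic energy between the minima at the two ends of the path at ωB97M-V/def2-TZVP//B3LYP-D3(BJ)/def2-SVP in the gas phase. It also carries a 9.9 kcal/mol reaction energy in electronic energy between the minima at the two ends of the path at B3LYP-D3(BJ)/def2-SVP in the gas phase. A third count has a 6.8 kcal/mol reaction energy in electronic energy between the separate, relaxed molecules of the two sides at ωB97M-V/def2-TZVP//B3LYP-D3(BJ)/def2-SVP in the gas phase. The blind forecast of 3.0 kcal/mol for the reaction energy in electronic energy between the separate, relaxed molecules of the two sides at ωB97M-V/def2-TZVP//B3LYP-D3(BJ)/def2-SVP in the gas phase lies 3.8 kcal/mol under the calculated value.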